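`C=C/[CH:9]=[N+:6](\C)[CH2-:3].C/[CH:7]=[CH:2]\CC#N`

The one change sits on C2 of the alkene: the cyanomethyl member has the partner `C/[CH:7]=[CH:2]\CC#N` and the trifluoromethoxy member has `C/[CH:7]=[CH:2]\OC(F)(F)F`, while the dipole is `C=C/[CH:9]=[N+:6](\C)[CH2-:3]` in both. Written out for the cyanomethyl member, the reaction is `C=C/[CH:9]=[N+:6](\C)[CH2-:3].C/[CH:7]=[CH:2]\CC#N>>C=C[C@@H:9]1[N:6](C)[CH2:3][C@H:7](C)[C@@H:2]1CC#N`. C9-C2 and C3-C7 form, and C9, N6, C3, C7 and C2 end up in a ring of five atoms. C9-N6 and C2-C7, both drawn double on the left, drop to single bonds. Read off the drawing, C2 is one of the four carbons that take on a new bond, and the varied group sits directly on that reacting atom. The atom of the group attached to C2 is a methylene carbon in one member and an oxygen in the other. C7, the other alkene carbon, carries the methyl group in both members and has the varied group one atom away.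

Open questions, then. What does the swap do to the barrier? At the transition state, how long is C9-C2, the bond at the carbon bearing the group? How long is C3-C7, at the other end of the alkene? Where does the step finish?

Start with the energy. What follows is electronic energy at ωB97M-V/def2-TZVP on geometries from B3LYP-D3(BJ)/def2-SVP in the gas phase, with each barrier counted from the separated molecules, wherever nothing else is named. For this swap, from the trifluoromethoxy member to the cyanomethyl member the barrier in electronic energy above the separated molecules at ωB97M-V/def2-TZVP//B3LYP-D3(BJ)/def2-SVP in the gas phase goes down by 2.6 kcal/mol, from 1.1 kcal/mol to -1.5 kcal/mol.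

On to the two transition states, one bond at a time. Taking the carbon with the swapped group, C9-C2 at the transition state of the trifluoromethoxy member, 2.44 Å, is shorter than that bond at the transition state of the cyanomethyl member, 2.54 Å. Over at the methyl-bearing carbon, C3-C7 at the transition state of the trifluoromethoxy member, 2.34 Å, is longer than that bond at the transition state of the cyanomethyl member, 2.28 Å. Reading each member on its own, C3-C7 at the transition state of the trifluoromethoxy member, 2.34 Å, is shorter than C9-C2, 2.44 Å, and C9-C2 at the transition state of the cyanomethyl member, 2.54 Å, is longer than C3-C7, 2.28 Å.

Now how far the bonds have changed, where the bond orders are of Wiberg's kind, in the IAO basis, at B3LYP-D3(BJ)/def2-SVP. Placing the saddle points on the path, the transition state is early in both members. On how evenly the two new bonds are made, the two members are about the same in the share of its change in bond order that C9-C2 has made and the share of its change in bond order that C3-C7 has made, all at the transition state.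

As for where the step ends, the reaction energy in electronic energy between the separate, relaxed molecules of the two sides at ωB97M-V/def2-TZVP//B3LYP-D3(BJ)/def2-SVP in the gas phase for the trifluoromethoxy member, -68.9 kcal/mol, and that for the cyanomethyl member, -69.9 kcal/mol, are about the same. Back to the barrier, the barrier in electronic energy above the separated molecules at B3LYP-D3(BJ)/def2-SVP in the gas phase for the cyanomethyl member, -5.3 kcal/mol, is lower than that for the trifluoromethoxy member, -1.4 kcal/mol. Does the C9-C2 distance at the transition state go along with the barrier in this pair?

In this pair the lower barrier in electronic energy above the separated molecules at ωB97M-V/def2-TZVP//B3LYP-D3(BJ)/def2-SVP in the gas phase goes with the longer C9-C2 distance at the transition state.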